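`CCC(=O)[C:1]1=[CH:6][C@@:2](C)([C:5](C)=O)[CH:8]=[CH:4]1`

A: C2 carries a methyl group and an acetyl group, bonded through C5. Its ring neighbours are C6 and C8, and C6 is joined to C1, which bears the propanoyl group. The step as drawn is `CCC(=O)[C:1]1=[CH:6][C@@:2](C)([C:5](C)=O)[CH:8]=[CH:4]1>>CCC(=O)[C:1]1=[CH:4][CH:8]=[C:2](C)[C@@H:6]1[C:5](C)=O`.

B: Which bonds change?

A: C5-C2 breaks and C5-C6 forms. C2-C8 rises to a double bond, C1-C4 rises to a double bond, C6-C1 drops to a single bond and C4-C8 drops to a single bond. The step drawn here, read from left to right, is a [1,5]-sigmatropic shift of an acyl group around a cyclopentadiene ring.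

B: What would one have guessed for the climb from the drawing alone?

A: The forecaster reasoned that the carbonyl carbon C5 could accept electron density from the diene into its carbon-oxygen antibonding orbital. It argued that this should ease the bridging transition state against an alkyl shift. The methyl group on C2 was thought to steady that transition state by inductive donation. The propanoyl group on C1 was expected to raise the barrier by withdrawing electron density.

B: And the overall energy?

A: The forecaster judged that the product should gain by giving up the quaternary centre at C2. It expected a further gain from the methyl group sitting on an alkene carbon, and it expected the step to release energy on balance.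

B: So how high is the barrier?

A: Energies are given in electronic energy at ωB97M-V/def2-TZVP//B3LYP-D3(BJ)/def2-SVP in the gas phase and a barrier is counted from the reactant at its lowest located minimum, unless something else is named. The calculation gives a barrier of 19.9 kcal/mol above the reactant at its lowest located minimum, in electronic energy at ωB97M-V/def2-TZVP//B3LYP-D3(BJ)/def2-SVP in the gas phase. The blind forecast of 25.0 kcal/mol for the barrier in electronic energy above the reactant at its lowest located minimum at ωB97M-V/def2-TZVP//B3LYP-D3(BJ)/def2-SVP in the gas phase was 5.1 kcal/mol too high.

B: Does the number move once vibrations count?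

A: Zero-point energy brings a barrier of 19.3 kcal/mol above the reactant at its lowest located minimum, in electronic energy with zero-point energy at ωB97M-V/def2-TZVP//B3LYP-D3(BJ)/def2-SVP in the gas phase. Enthalpy gives a barrier of 19.1 kcal/mol above the reactant at its lowest located minimum, in enthalpy at ωB97M-V/def2-TZVP//B3LYP-D3(BJ)/def2-SVP in the gas phase.

B: And free energy?

A: The harmonic treatment yields a barrier of 19.9 kcal/mol above the reactant at its lowest located minimum, in free energy (harmonic, 1 atm) at ωB97M-V/def2-TZVP//B3LYP-D3(BJ)/def2-SVP in the gas phase. The low-mode treatment yields a barrier of 19.7 kcal/mol above the reactant at its lowest located minimum, in free energy (low modes after Grimme, 1 atm) at ωB97M-V/def2-TZVP//B3LYP-D3(BJ)/def2-SVP in the gas phase.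

B: What about the standard state?

A: A standard state is the reference at which each species is taken when a free energy is quoted, and for dissolved species that reference is a fixed concentration. On the molar scale the harmonic treatment comes to a barrier of 19.9 kcal/mol above the reactant at its lowest located minimum, in free energy (harmonic, 1 M) at ωB97M-V/def2-TZVP//B3LYP-D3(BJ)/def2-SVP in the gas phase. The low-mode treatment there comes to a barrier of 19.7 kcal/mol above the reactant at its lowest located minimum, in free energy (low modes after Grimme, 1 M) at ωB97M-V/def2-TZVP//B3LYP-D3(BJ)/def2-SVP in the gas phase.

B: And other levels of theory?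

A: Level after level on the same structures (the saddle point and the minima on both sides, from B3LYP-D3(BJ)/def2-SVP), the barrier in electronic energy above the reactant at its lowest located minimum in the gas phase reads 17.5 kcal/mol at B3LYP-D3(BJ)/def2-SVP, 18.7 kcal/mol at M06-2X/6-31G(d), 19.5 kcal/mol at ωB97X-D/6-311+G(d,p) and 19.9 kcal/mol at ωB97M-V/def2-TZVP. Going from B3LYP-D3(BJ)/def2-SVP to M06-2X/6-31G(d)//B3LYP-D3(BJ)/def2-SVP, in electronic energy in the gas phase, raises the barrier, counted from the reactant at its lowest located minimum, by 1.2 kcal/mol. In the same comparison, going from B3LYP-D3(BJ)/def2-SVP to ωB97X-D/6-311+G(d,p)//B3LYP-D3(BJ)/def2-SVP, in electronic energy in the gas phase, raises the barrier, counted from the reactant at its lowest located minimum, by 2.0 kcal/mol.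

B: Where does the step lead?

A: The path has a reaction energy that comes to -8.9 kcal/mol between the minima at the two ends of the path, in electronic energy at B3LYP-D3(BJ)/def2-SVP in the gas phase. It also has a reaction energy that comes to -6.9 kcal/mol between the minima at the two ends of the path, in electronic energy at ωB97M-V/def2-TZVP//B3LYP-D3(BJ)/def2-SVP in the gas phase. The two species give a reaction energy that comes to -5.6 kcal/mol between the reactant and the product, each at its lowest located minimum, in electronic energy at ωB97M-V/def2-TZVP//B3LYP-D3(BJ)/def2-SVP in the gas phase. On the energy of the reaction, the blind forecast of -4.0 kcal/mol for the reaction energy in electronic energy between the reactant and the product, each at its lowest located minimum at ωB97M-V/def2-TZVP//B3LYP-D3(BJ)/def2-SVP in the gas phase was 1.6 kcal/mol too high, which counts as a hit.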